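`[CH3:8][OH:6].C[C@H](c1ccoc1)[CH:4]=[O:1]>>[CH2:8]=[O:6].C[C@H](c1ccoc1)[CH2:4][OH:1]`

`[CH3:8][OH:6].C[C@@H](Cl)[CH:4]=[O:1]>>[CH2:8]=[O:6].C[C@@H](Cl)[CH2:4][OH:1]`

The pair shown is made of two reactions of a single class: from left to right as drawn, an uncatalysed transfer of two hydrogens from an alcohol to a carbonyl group each time.

The single change between the two structures is one group: a 3-furyl ring in the 3-furyl member, a chlorine atom in the chloro member. The ring has five members, four carbons and one oxygen, and is bonded through one of its carbons. On the left-hand side of each member stand methanol, built from C8 and O6, and an aldehyde with a three-carbon chain, its carbonyl group made of C4 and O1. On the right-hand side stand formaldehyde, again built from C8 and O6, and a primary alcohol, with O1 as its hydroxyl oxygen on C4. In both members the bonds H8-C4 and H6-O1 form, while H8-C8 and O6-H6 break. C8-O6 rises to a double bond, and C4-O1 drops to a single bond. On both sides the changed group stands on the carbon bonded to C4, next to an atom whose bonds change. Two bonds lie between the group and C4, and three between the group and O1. The group has no bond path to C8 or O6, which belong to the other molecule on each side.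

The four numbers rest on the structures optimised in the gas phase; the level B3LYP-D3(BJ)/def2-SVP and electronic energy are common to the four reaction energies; right-hand side less left-hand side, taken between the separate, relaxed molecules of the two sides: that is either member's reaction energy; two reaction energies within 1.0 kcal/mol of each other are too close to call; otherwise the more negative one is named as the lower.

For the reaction energy in the gas phase the calculation returns 3.7 kcal/mol for the 3-furyl member and 0.6 kcal/mol for the chloro member; the two differ by 3.1 kcal/mol, with the chloro member the lower.

The 3-furyl member has a reaction energy of 4.3 kcal/mol in a conductor-like polarizable continuum model of toluene, the chloro member one of 1.0 kcal/mol; the difference comes to 3.3 kcal/mol, and the lower value belongs to the chloro member.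

Run the chloro member's reaction forwards and the 3-furyl member's backwards, on paper: the energy of that exchange is the chloro member's reaction energy less the 3-furyl member's.

On going from the gas phase to the conductor-like model of toluene the reaction energy of the 3-furyl member shifts by +0.6 kcal/mol, the one of the chloro member by +0.4 kcal/mol; with its sign, the difference is -3.1 kcal/mol before and -3.3 kcal/mol after the change, 0.2 kcal/mol apart.

The count for this class covers 242 pairs built from 215 reactions: the median sizes are 0.5 kcal/mol for the shift of a reaction energy and 0.3 kcal/mol for the change of a difference; in eight pairs out of ten the change stays at 0.6 kcal/mol or less; a lower member is named in the gas phase in 153 pairs; in the conductor-like model of toluene that member stays lower in 146, gives way in none, and the call is too close in 7; that count includes this pair.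

If the pair is a new one of this class, no correction is applied: the difference in the gas phase is taken over in the conductor-like model of toluene, and eight times out of ten that misses by 0.6 kcal/mol or less; of the 153 ranked pairs the ranking survives in 146; single reaction energies are shifted more, but less than twice as much: 0.5 kcal/mol against 0.3 kcal/mol in the median; the 0.6 kcal/mol reflects how the differences scatter, not how accurate the continuum model is.

Carried over unchanged, this pair's difference would be off by 0.2 kcal/mol, within the 0.6 kcal/mol allowed; and the chloro member keeps the lower reaction energy from the gas phase to the conductor-like model of toluene.

How often such an estimate holds was counted on some computed cases of the class; for further cases it may hold less often.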